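Bonds to make and break, read from `C1[C@H]2C[CH2:7][O:2][C@@H]12>>C1[C@H]2C[C-:7]=[O+:2][C@@H]12.[H][H]`: H7a-H7b has to form, and C7-H7a and C7-H7b have to break. Steps of two public data sets, computed anew, with the same pattern of forming, breaking and order-changing bonds between the same elements make up its class.

The reactant, `[CH2:7]1C[C@@H]2C[C@@H]2[O:2]1`, is a neutral bicyclic ether with no multiple bond anywhere in it. A saturated five-membered ring of four carbons and the oxygen O2 shares one carbon-carbon bond with a cyclopropane. The two carbons of that shared bond each carry one hydrogen and are stereocentres. One of them is bonded to O2, and O2 has C7 as its other neighbour. C7 is a methylene carbon: its two hydrogens are H7a and H7b, and its remaining bond goes to a second methylene carbon, which closes the five-membered ring at the other shared carbon. The third carbon of the cyclopropane is also a methylene and stands apart from the reacting atoms. C7 carries no substituent beyond its two hydrogens. Both hydrogens that are lost come from the one carbon, so a single molecule gives two, and no partner comes in from outside.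

H7a-H7b is the new bond of dihydrogen, `[H][H]`. In the other product, `[C-:7]1=[O+:2][C@H]2C[C@H]2C1`, C7-O2 rises to a double bond. C7 now bears no hydrogen and a formal negative charge, and O2 bears a formal positive charge. Both rings stay closed. At the saddle point C7, H7a and H7b form a ring of three atoms, and C7-O2 lies outside it.

Electronic energies in the gas phase, barriers from the minimum at the reactant end of the path; both levels on geometries from B3LYP-D3(BJ)/def2-SVP. From M06-2X/def2-TZVP to ωB97M-V/def2-TZVP this step's barrier goes from 91.9 kcal/mol to 89.1 kcal/mol: by -2.8 kcal/mol. Of its class 75 steps are computed alike: for them that move has a median of -2.8 kcal/mol, and eight of ten lie between -3.0 kcal/mol and -2.5 kcal/mol: this step lies inside that span. The barrier at M06-2X/def2-TZVP with the class's median added came within 0.3 kcal/mol of the barrier at ωB97M-V/def2-TZVP in eight of ten or more of these steps: allow for as much on a next step of the class. On this step itself 91.9 kcal/mol with the median added gives 89.1 kcal/mol, 0.0 kcal/mol from the 89.1 kcal/mol at ωB97M-V/def2-TZVP: within that allowance; with nothing added the two barriers lie 2.8 kcal/mol apart; this step is itself among the 75 steps counted.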